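Both reactions join the same cyano-bearing reactant, `[CH2-:4]/[N+:9](C)=[CH:7]/C#N`, to a terminal alkene. In this reactant N9 carries a methyl group and links the methylene end C4 to C7, which bears the cyano group. The alkene is `[CH2:6]=[CH:2]C(C)(C)C` in one member and `[CH2:6]=[CH:2][N+](=O)[O-]` in the other, with C6 as its bare methylene end and C2 as its substituted carbon. The group that varies, tert-butyl or nitro, stands directly on C2, an atom that gains a bond. Two new bonds form, C7-C6 and C4-C2, and C6-C2 and N9-C7 each drop to a single bond. The product of each member is a five-membered ring that holds one nitrogen.

From the structures one would expect the nitro group to draw electron density out of the alkene and to make it an excellent acceptor. The frontier gap should then be small and the barrier low. The forecaster expected the tert-butyl group to leave the empty orbital of the alkene where it was and to burden the attack of C4 on C2 with its size. The forecaster concluded that both effects would favour the nitro member and guessed a size for the gap.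

Unless something else is named, an energy here is an electronic energy at ωB97M-V/def2-TZVP on geometries from B3LYP-D3(BJ)/def2-SVP in the gas phase, and a barrier is counted from the separated molecules. The members are compared by their endo transition states, and the exo ones are left out. The blind forecast that the nitro member would have the lower barrier holds: the barrier in electronic energy above the separated molecules at ωB97M-V/def2-TZVP//B3LYP-D3(BJ)/def2-SVP in the gas phase for the nitro member, -6.8 kcal/mol, is lower than that for the tert-butyl member, 5.6 kcal/mol. Concerning the size of the gap, the blind forecast of 15.0 kcal/mol for the gap by which the nitro member would lie below the other, both barriers taken in electronic energy above the separated molecules at ωB97M-V/def2-TZVP//B3LYP-D3(BJ)/def2-SVP in the gas phase, came out 2.6 kcal/mol too large. In the calculation, the barrier in electronic energy above the separated molecules at ωB97M-V/def2-TZVP//B3LYP-D3(BJ)/def2-SVP in the gas phase of the nitro member lies 12.4 kcal/mol below that of the tert-butyl member.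

Bond orders are Wiberg bond orders in the IAO basis, at B3LYP-D3(BJ)/def2-SVP. The varied group stands on C2. The bond to ask about next is C4-C2, which closes onto that carbon. The share of its change in bond order that C4-C2 has made at the transition state of the nitro member, 12%, is smaller than that at the transition state of the tert-butyl member, 30%. What of the methylene end C6, where C7-C6 forms? The share of its change in bond order that C7-C6 has made at the transition state of the tert-butyl member, 28%, is larger than that at the transition state of the nitro member, 21%. Read within the tert-butyl member alone, at the transition state of the tert-butyl member, C4-C2 and C7-C6 are about equally far along. For the pair of forming bonds, the mean share of their change in bond order that the two forming bonds have made at the transition state of the nitro member, 17%, is smaller than that at the transition state of the tert-butyl member, 29%. The synchronicity says how evenly the two bonds change: the synchronicity at the transition state of the nitro member, 0.73, is smaller than that at the transition state of the tert-butyl member, 0.96. Along the reaction path, the transition state is early in both members.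

Where does each reaction end? The reaction energy in electronic energy between the separate, relaxed molecules of the two sides at ωB97M-V/def2-TZVP//B3LYP-D3(BJ)/def2-SVP in the gas phase for the tert-butyl member, -65.5 kcal/mol, and that for the nitro member, -66.1 kcal/mol, are about the same. For comparison, the barrier in electronic energy above the separated molecules at B3LYP-D3(BJ)/def2-SVP in the gas phase for the nitro member, -10.4 kcal/mol, is lower than that for the tert-butyl member, 2.3 kcal/mol.

Does the barrier go along with the progress of C4-C2 at the transition state?

In this pair the lower barrier in electronic energy above the separated molecules at ωB97M-V/def2-TZVP//B3LYP-D3(BJ)/def2-SVP in the gas phase goes with the smaller share of its change in bond order that C4-C2 has made at the transition state.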